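Question: in the step `COc1cccc([C:3](=O)[O:5]/[CH:4]=[N:7]/C)c1>>COc1cccc([C:3](=O)[N:7](C)[CH:4]=[O:5])c1`, which bonds change between the labelled atoms, and what barrier does the calculation find for it?

On C3, a carbonyl carbon, sits an aromatic ring, and that ring carries a methoxy group meta to C3. O5 links C3 to C4. C4 bears one hydrogen and is double-bonded to N7, and N7 bears a methyl group. As drawn, from left to right, this step is a Mumm rearrangement.

The reactant `C/[N:7]=[CH:4]/[O:5][C:3](=O)c1cccc(OC)c1` therefore has an acyl group on O5, and O5 in turn sits on the imine carbon C4. N7 and C3 share no bond in this molecule: the chain between them runs through C4 and O5. The drawing of the two sides calls for one bond to form and one to break. N7-C3 forms and O5-C3 breaks, which passes the acyl group from O5 to N7 with its carbonyl oxygen and its ring untouched. In the same step, C4-N7 drops to a single bond and C4-O5 rises to a double bond. The hydrogen on C4 and the methyl group on N7 stay on their atoms, and the methoxy group plays no part in the drawn bond changes.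

New in the product `COc1cccc([C:3](=O)[N:7](C)[CH:4]=[O:5])c1` is a nitrogen with three carbon neighbours, namely the methyl carbon, C3 and C4, and a formyl group at C4, whose oxygen is O5. C3 keeps its carbonyl oxygen and its aromatic ring.

Electronic energies in the gas phase, barriers from the reactant at its lowest located minimum; both levels on geometries from B3LYP-D3(BJ)/def2-SVP. Between M06-2X/def2-TZVP and ωB97M-V/def2-TZVP this step's barrier moves by -2.9 kcal/mol: from 28.1 kcal/mol to 25.2 kcal/mol. Over 110 steps of the class, computed alike, that change has a median of -2.6 kcal/mol; its middle eight tenths run from -2.9 kcal/mol to -2.1 kcal/mol: this step lies at the lower edge of that span. Add the class's median to a barrier at M06-2X/def2-TZVP: in eight of ten or more of these steps the sum lay within 0.5 kcal/mol of the barrier at ωB97M-V/def2-TZVP; on a next step of the class allow for as much. On this step itself 28.1 kcal/mol with the median added gives 25.5 kcal/mol, 0.3 kcal/mol from the 25.2 kcal/mol at ωB97M-V/def2-TZVP: within that allowance; with nothing added the two barriers lie 2.9 kcal/mol apart; this step is one of the 110 steps counted.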